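`CC(=O)O/[CH:5]=[CH:8]/[CH:6]=[CH2:9].N#C/[CH:3]=[CH:7]/Cl>>CC(=O)O[C@H:5]1[CH:8]=[CH:6][CH2:9][C@@H:3](C#N)[C@@H:7]1Cl`

`C/[CH:5]=[CH:8]/[CH:6]=[CH2:9].N#C/[CH:3]=[CH:7]/Cl>>C[C@@H:5]1[CH:8]=[CH:6][CH2:9][C@H:3](C#N)[C@H:7]1Cl`

Read from left to right, both reactions drawn here are of one class: each is a Diels-Alder reaction.

The single change between the two structures is the group on C5: the acetoxy member carries an acetoxy group there, joined to C5 through its ester oxygen, and the methyl member carries a methyl group. Everything else in the two drawings is shared. Each diene is a chain of four carbons, with double bonds C8-C5 and C9-C6 joined by the single bond C6-C8, and C9 is a bare methylene end. The partner in both members is one alkene, with its double bond C3-C7, a cyano group on C3 and a chlorine on C7. Two new bonds form, C9-C3 and C5-C7, and no bond breaks as drawn. C8-C5, C9-C6 and C3-C7 each drop to a single bond, and C6-C8 rises to a double bond. The changed group sits directly on C5, an atom of the new bond C5-C7. Each product is a cyclohexene, a ring of six carbons with its double bond at C6-C8. C9 is now a ring methylene, bonded to C3, which keeps the cyano group. C7 keeps the chlorine and is the ring neighbour of C5, which bears the acetoxy group in the acetoxy member and the methyl group in the methyl member.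

No structure is optimised anew for either level: the geometries are those of B3LYP-D3(BJ)/def2-SVP; either member's barrier starts from the separated molecules; a gap is called only where it is larger than 1.0 kcal/mol; every barrier below is an electronic energy in the gas phase. Each member's transition state is the endo one; the exo paths are not compared here.

At M06-2X/def2-TZVP one finds a barrier of 19.8 kcal/mol for the acetoxy member and of 18.7 kcal/mol for the methyl member; the gap is 1.1 kcal/mol, and the lower barrier is the methyl member's.

At ωB97M-V/def2-TZVP the calculation gives 20.1 kcal/mol for the acetoxy member and 19.4 kcal/mol for the methyl member, a gap of 0.7 kcal/mol: too close to call.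

From M06-2X/def2-TZVP to ωB97M-V/def2-TZVP the acetoxy member's barrier moves by +0.3 kcal/mol and the methyl member's by +0.7 kcal/mol: the gap (the methyl member's barrier less the acetoxy member's) goes from -1.1 kcal/mol to -0.7 kcal/mol and so moves by 0.4 kcal/mol.

Across 3,577 counted pairs of 3,821 reactions in this class, a gap moves by 0.2 kcal/mol in the median where a barrier moves by 0.8 kcal/mol (sizes alone), and by 0.3 kcal/mol or less in eight pairs of ten; of the 1,957 pairs whose gap is called at M06-2X/def2-TZVP, the order is kept at ωB97M-V/def2-TZVP by 1,832, turned round by none and too close to call for 125; this pair is one of those counted.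

Turning to a further pair of the class, the gap at ωB97M-V/def2-TZVP is estimated as the gap at M06-2X/def2-TZVP, plus or minus 0.3 kcal/mol in eight cases of ten; against a gap's 0.2 kcal/mol, a barrier's own median move is 0.8 kcal/mol: twice as much or more; the 0.3 kcal/mol comes from the spread of the gaps' moves and holds nothing of the error of either level.

The gap of this pair moves by 0.4 kcal/mol, which lies beyond the 0.3 kcal/mol of eight in ten; the methyl member has the lower barrier at M06-2X/def2-TZVP; at ωB97M-V/def2-TZVP the two are too close to call.

How often such an estimate holds was counted on some computed cases of the class; for further cases it may hold less often.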